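I start with what is drawn. The reactant is `O[c:3]1[cH:7][nH][o:4][c:2]1=[O:6]`, a five-membered ring. C2 carries the exocyclic oxygen O6 and is bonded to the ring oxygen O4. C3 sits next to C2 and carries a hydroxyl group. C7 sits next to C3, carries one hydrogen, and is bonded to the ring nitrogen. That nitrogen carries a hydrogen of its own and is bonded to O4.

Now the change. I write it out for path 1: `O[c:3]1[cH:7][nH][o:4][c:2]1=[O:6]>>O[C:3]([C@H:7]1N[O:4]1)=[C:2]=[O:6]`. C2-O4 breaks. C7-O4 forms. That puts C7, the nitrogen and O4 into a three-membered ring. C2 keeps O6 and C3 as its only neighbours.

Where is the fork? I compare the two products. Path 1 ends at `[O:6]=[C:2]=[C:3](O)[C@H:7]1N[O:4]1`. Path 2 ends at `[O:6]=[C:2]=[C:3](O)[CH:7]1N[O:4]1`. The bonds that change are the same on both. Path 1 writes out the configuration at C7, and path 2 leaves it open. So there is no real fork: the two paths are one and the same reaction, and that reaction gives both enantiomers. Any gap between the paths' numbers comes only from the shapes of the structures computed, not from the hand or stereo mark drawn. I keep the names path 1 and path 2.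

What would one expect from that alone? The forecaster reasoned that C7 becomes a stereocentre on ring closure and that its two configurations are mirror images. It reasoned that the starting ring is achiral, so the two mirror-image saddle points should have one and the same energy. Any leftover gap would come only from accidental choices of where the hydroxyl hydrogen or the hydrogen on nitrogen ends up. The forecaster thought that nothing in the structures would tip the balance to either side.

I need a convention before any energy: barriers are counted from the minimum at the reactant end of the path; unless something else is named they are given in electronic energy, in the gas phase, at ωB97M-V/def2-TZVP//B3LYP-D3(BJ)/def2-SVP. On the two heights, the blind forecast that the two barriers would come out about the same holds: the barrier in electronic energy above the minimum at the reactant end of the path at ωB97M-V/def2-TZVP//B3LYP-D3(BJ)/def2-SVP in the gas phase on path 1, 87.3 kcal/mol, and that on path 2, 87.4 kcal/mol, are about the same.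

Next the gap itself. I take it as computed: the barrier in electronic energy above the minimum at the reactant end of the path at ωB97M-V/def2-TZVP//B3LYP-D3(BJ)/def2-SVP in the gas phase of path 2 and that of path 1 lie 0.1 kcal/mol apart, which counts as about the same. For the verdict, path 1 and path 2 lie too close to tell apart, and as they are the same reaction there is no winner to name.

Now I go to the saddle points. I commit to path 1. In the optimised structure, C7-O4 at the transition state of path 1, 1.82 Å, is shorter than C2-O4, 2.05 Å. Then path 2, where C2-O4 at the transition state of path 2, 2.04 Å, is longer than C7-O4, 1.81 Å.

How far has each bond come? One definition is due: by bond order is meant the Wiberg bond order in the IAO basis, by charge the IAO charge, at B3LYP-D3(BJ)/def2-SVP. The calculation finds that at the transition state of path 1, C2-O4 is further along than C7-O4. Likewise, C2-O4 is further along than C7-O4 at the transition state of path 2. As for the place along the way, the transition state is central in both paths.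

I set the two saddle points side by side: the two paths are about the same in the C7-O4 distance, the C2-O4 distance, the charge on C7, the charge on C2 and the charge on O4, all at the transition state.

What remains is the far end of each path. For the products, the reaction energy in electronic energy between the minima at the two ends of the path at ωB97M-V/def2-TZVP//B3LYP-D3(BJ)/def2-SVP in the gas phase on path 1, 55.0 kcal/mol, and that on path 2, 55.7 kcal/mol, are about the same.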